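`[H]/N=C(/C)[N:4](O)[CH2:1][CH3:7]`

C7-H1 forms, C1-H1 breaks and C1-C7 breaks, and all three lie in the ethyl group of this reaction: `[H]/N=C(/C)[N:4](O)[CH2:1][CH3:7]>>[H]/N=C(C)\[N+:4](O)=[C-:1]\[H].[CH4:7]`. In this step, as in every member of its class, a carbon-hydrogen bond forms, a carbon-carbon bond breaks, a carbon-hydrogen bond breaks and a carbon-nitrogen single bond becomes a double bond; the members are steps that start from one molecule, all from two public data sets and recomputed here. For the class it counts which bonds change and which of them share an atom, nothing else in the molecule; no member has more than 10 non-hydrogen atoms.

The reactant `[H]/N=C(/C)[N:4](O)[CH2:1][CH3:7]` is a single open-chain molecule with no ring in it. N4 carries three groups: a hydroxyl group, the ethyl group, and a carbon that bears a methyl group and a double bond to an imine nitrogen, which has its own hydrogen. Within the ethyl group, C1 is the methylene carbon, bonded to N4, to C7 and to two hydrogens, one of which is H1. C7 is the methyl end of that group, with three hydrogens of its own. In this step H1 passes from C1 to C7, and C7 parts from C1. C7 gains H1 as its fourth hydrogen, and it leaves as methane, `[CH4:7]`. At the saddle point C1, H1 and C7 form a three-membered ring, and N4 lies outside it. The other product, `[H]/[C-:1]=[N+:4](O)/C(C)=N\[H]`, is new at C1: that carbon now bears one hydrogen and a double bond to N4, and it is drawn with a formal negative charge, against a formal positive charge on N4.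

The geometries come from B3LYP-D3(BJ)/def2-SVP; the barriers, electronic energies in the gas phase, count from the minimum at the reactant end of the path. The barrier of this step: 77.2 kcal/mol at B3LYP-D3(BJ)/def2-SVP; 81.7 kcal/mol at ωB97M-V/def2-TZVP; the move, +4.5 kcal/mol. Its class, 94 steps computed alike, has a median of +5.3 kcal/mol for that change, with eight of ten from +0.8 kcal/mol to +9.3 kcal/mol: this step lies inside that span. Take the barrier at B3LYP-D3(BJ)/def2-SVP of a next step computed alike and add the median of its class; the barrier at ωB97M-V/def2-TZVP should lie within 4.5 kcal/mol of that: the sum lay that near in eight of ten or more of the steps counted. Taken as it is, this step's barrier at B3LYP-D3(BJ)/def2-SVP misses the one at ωB97M-V/def2-TZVP by 4.5 kcal/mol; with the median added the sum reads 82.5 kcal/mol and misses by 0.8 kcal/mol: within the allowance. This step belongs to the 94 steps counted.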